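`C[SiH2:3][CH2:2]/[CH:1]=[CH:8]/c1ccc(F)cc1>>C[SiH2:3][C@H:8](c1ccc(F)cc1)[CH:1]=[CH2:2]`

`COC(OC)/[CH:8]=[CH:1]/[CH2:2][SiH2:3]C>>COC(OC)[C@@H:8]([CH:1]=[CH2:2])[SiH2:3]C`

As drawn, from left to right, either reaction is a 1,3-silyl shift of an allylsilane.

Same in both: an allyl chain of three carbons, C2, C1 and C8, with silicon on the C2 end. Si3 carries a methyl group and two hydrogens, and it is bonded to the methylene carbon C2. C2 is singly bonded to C1, and C1 is double-bonded to C8. Bond changes, for both reactions: Si3-C8 forms and Si3-C2 breaks. In the drawing, C1-C8 drops to a single bond and C2-C1 rises to a double bond.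

The one changed group sits on C8, which is the atom that gains the bond to silicon, so the change is directly on a reacting atom. In the 4-fluorophenyl member, C8 carries a benzene ring with fluorine para to the point of attachment. In the dimethoxymethyl member, C8 carries a carbon bearing two methoxy groups and one hydrogen. Each reactant also has one hydrogen on C8.

Products: C2 is now a terminal methylene, double-bonded to C1. C8 is a saturated carbon holding Si3, C1, its hydrogen and the changed group. Each product is again an allylsilane, with silicon at the opposite end of the allyl chain.

Either member's barrier starts from the reactant at its lowest located minimum; both levels use one set of geometries, optimised at B3LYP-D3(BJ)/def2-SVP; all barriers here are electronic energies in the gas phase; gaps of 1.0 kcal/mol or less are left uncalled.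

The barriers at B3LYP-D3(BJ)/def2-SVP are 47.9 kcal/mol for the 4-fluorophenyl member and 50.5 kcal/mol for the dimethoxymethyl member; the 4-fluorophenyl member's is the lower by 2.6 kcal/mol.

At B3LYP-D3(BJ)/def2-TZVP one finds a barrier of 46.6 kcal/mol for the 4-fluorophenyl member and of 49.2 kcal/mol for the dimethoxymethyl member; between the two lies a gap of 2.6 kcal/mol, the 4-fluorophenyl member being the lower.

Set against B3LYP-D3(BJ)/def2-SVP, B3LYP-D3(BJ)/def2-TZVP moves the 4-fluorophenyl member's barrier by -1.3 kcal/mol and the dimethoxymethyl member's by -1.3 kcal/mol: taken as the dimethoxymethyl member's barrier less the 4-fluorophenyl member's, the gap is +2.6 kcal/mol before the change and after, the same to the tenth.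

With 257 pairs of 198 reactions of this class counted, a single barrier moves by a median of 1.3 kcal/mol, the gap of a pair by a median of 0.1 kcal/mol, signs left aside; eight of ten gaps stay within 0.4 kcal/mol; of the 166 pairs whose gap is called at B3LYP-D3(BJ)/def2-SVP, the order at B3LYP-D3(BJ)/def2-TZVP is the same in 157, the reverse in none and too close to call in 9; this pair is among those counted.

Where a further pair of the class comes in, the gap at B3LYP-D3(BJ)/def2-TZVP is estimated as the gap at B3LYP-D3(BJ)/def2-SVP, plus or minus 0.4 kcal/mol in eight cases of ten; the barriers themselves move at least twice as far: 1.3 kcal/mol in the median against 0.1 kcal/mol; these numbers are on the change of level alone, not on how true either level is.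

Here the gap moves by 0.0 kcal/mol, which is within the allowance of 0.4 kcal/mol; the pair's order holds: the 4-fluorophenyl member has the lower barrier at B3LYP-D3(BJ)/def2-SVP and at B3LYP-D3(BJ)/def2-TZVP.

How often such an estimate holds was counted on some computed cases of the class; for further cases it may hold less often.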